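The bonds to be made and the bonds whose order changes all lie between the labelled atoms of this reaction: `CC(=O)[CH:6]=[N+:5]=[N-:9].COC(=O)[C:3]#[N:4]>>COC(=O)[C:3]1=[N:4][N:9]=[N:5][C@H:6]1C(C)=O`. As drawn, from left to right, this step is a 1,3-dipolar cycloaddition of a diazo compound to a nitrile. Two bonds form, C6-C3 and N9-N4, and each joins an atom of one molecule to an atom of the other. No bond breaks outright as drawn: C6-N5 drops to a single bond, and C3-N4 drops to a double bond. N5-N9 is drawn as a double bond on both sides of the arrow. The diazo compound contributes a linear chain of three reacting atoms, C6, N5 and N9, joined by two double bonds as drawn. N5 carries a formal positive charge and the terminal N9 a formal negative charge. C6, at the other terminus of the chain, bears one hydrogen and an acetyl group, attached through its carbonyl carbon. The nitrile contributes two reacting atoms, C3 and N4, joined by a triple bond. It is neutral as drawn. C3 bears a methyl ester group, attached through its carbonyl carbon, and N4 is a terminal atom with no substituent. The pairing in the drawn reaction is carbon with carbon and nitrogen with nitrogen: C6, a terminus of the diazo unit, bonds to C3, and N9, its other terminus, bonds to N4. No bond of the acetyl group or of the ester group appears among the bonds that change. At the saddle point the reacting atoms form a ring of five atoms. The product is one neutral molecule with a new five-membered ring of two carbons and three consecutive nitrogens, in which C6 is a stereocentre bearing hydrogen and the acetyl group, and C3 bears the ester group. Both barriers count from the separated molecules, at B3LYP-D3(BJ)/def2-SVP, with geometries and harmonic frequencies of that level, as ideal gases at 298.15 K and 1 atm each; in this class two molecules meet at the saddle point. The Gibbs free energy of activation is the electronic barrier plus the changes in zero-point energy and thermal enthalpy, plus the entropy term, which is minus the temperature times the change in entropy. 15.5 kcal/mol in electronic energy, 28.8 kcal/mol in free energy: a correction of +13.3 kcal/mol. Two molecules become one unit at the saddle point, so free motion turns into vibration: the entropy term alone comes to +12.9 kcal/mol. Over 47 counted reactions of the class: a median of +13.9 kcal/mol, +12.7 kcal/mol to +14.6 kcal/mol for four in five; here it lies inside that range. What to try on a further reaction of the class: add 13.9 kcal/mol, allow a margin of 1.2 kcal/mol; at least four cases in five stayed inside that. This reaction's own sum, 29.4 kcal/mol, misses the computed 28.8 kcal/mol by 0.6 kcal/mol: inside the margin.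

How often such an estimate holds was counted on some computed cases of the class; for further cases it may hold less often.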